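The question is which bonds change in `C[N+:10](=[CH2:2])[CH-:4][C:3](Cl)=[C:5](C)[CH3:7]>>C[N:10]([CH3:2])/[CH:4]=[C:3](/Cl)[C:5](C)=[CH2:7]`, and how far the reaction energy of this step is corrected.

The step drawn here, read from left to right, is a [1,6] shift of hydrogen from a methyl group, cis to the dipole on the far carbon of the vinyl group, to the methylene end of a vinyl azomethine ylide, giving an N-methyl-1-aminodiene.

In the azomethine ylide on the left, N10 bears a methyl group and the formal positive charge, and C2 is its methylene partner in the N10-C2 double bond. The formal negative charge stands on C4, and the chlorine stands on the adjacent C3. C7 is a methyl carbon on C5, which bears a second methyl group. The molecule on the right is a neutral diene with a dimethylamino group on C4. The new bond on the product side is H7-C2, and C2 is then a methyl carbon on N10. The bond H7-C7 is gone, and C7 is then a methylene end. N10-C2 drops to a single bond, and neither formal charge remains. C3-C4 rises to a double bond, C5-C3 drops to a single bond, and C7-C5 rises to a double bond.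

Each reaction energy is the difference between the reactant and the product, each at its lowest located minimum: what the product side has, less what the reactant side has; energies, geometries and harmonic frequencies alike come from B3LYP-D3(BJ)/def2-SVP, gas phase; throughout this class one molecule becomes another; 298.15 K, every species an ideal gas at 1 atm; the entropy term means minus the temperature times the entropy of the product side less that of the reactant side, so lost entropy shows as a plus.

A correction of +1.4 kcal/mol leads from this step's reaction energy of -19.8 kcal/mol in electronic energy to -18.4 kcal/mol in free energy.

By itself the entropy term is +0.7 kcal/mol: no molecule is gained or lost, so almost none of the free motion becomes vibration, or vibration free motion; what is left of the correction, +0.7 kcal/mol, is zero-point energy and thermal enthalpy.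

For the 17,607 computed steps of whatever class in which one molecule becomes another, the largest with 26 non-hydrogen atoms, the corrections have +0.1 kcal/mol as their median, and four in five of them lie from -1.6 kcal/mol to +3.1 kcal/mol; for a step whose class is not counted, that gives the rule by the count of molecules: the electronic reaction energy as it stands, margin 3.0 kcal/mol.

Among 127 counted steps of this class the median correction is +1.4 kcal/mol; +0.3 kcal/mol to +2.5 kcal/mol holds four in five; this step lies inside that range.

For a further step of the class: add 1.4 kcal/mol to its electronic reaction energy to obtain the one in free energy; margin 1.1 kcal/mol (how far that range reaches from its median: at least four in five of the counted steps stay within that margin); a margin here is on the correction alone, not on the reaction energy's own accuracy; the class's margin, 1.1 kcal/mol, is more than half of its median correction's 1.4 kcal/mol: the class's rule tells the sign of the correction rather than its size.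

Here the rule by the count of molecules leaves -19.8 kcal/mol as it stands, and the calculation gives -18.4 kcal/mol: a gap of 1.4 kcal/mol, inside that rule's margin of 3.0 kcal/mol.

The class's rule on this step: -19.8 kcal/mol plus 1.4 kcal/mol gives -18.4 kcal/mol, which is the computed value to the tenth; of the two the class's rule lands nearer.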